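I start with what sits on the reacting atoms. In `COC(=O)[N:1]=[N+:4]=[N-:9]` N1 carries the methoxycarbonyl group, N4 stands in the middle of the nitrogen chain, and N9 is the open end. In `CC(C)C[C:7]#[CH:3]` C3 bears one hydrogen and C7 bears the isobutyl group. Now I write the whole step down: `COC(=O)[N:1]=[N+:4]=[N-:9].CC(C)C[C:7]#[CH:3]>>COC(=O)[n:1]1[n:4][n:9][c:7](CC(C)C)[cH:3]1`. I read the new connections off it. N1 joins C3. N9 joins C7. That makes two new bonds, N1-C3 and N9-C7. The product ring holds N1, N4, N9, C7 and C3, so it has five atoms. C3 keeps its hydrogen, and C7 keeps the isobutyl group. C3-C7 is drawn as a triple bond in the alkyne, and in the product it is a side of the ring.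

The step drawn here, read from left to right, is a 1,3-dipolar cycloaddition of an azide to an alkyne.

Good, the structures are settled. Next I fix where the geometries come from. The saddle point and the minima on both sides were optimised at B3LYP-D3(BJ)/def2-SVP. Every other level I use is a single point on those structures. Two questions are open. How high is the saddle point above the two molecules? And where does the product side lie against the reactant side?

Unless something else is named, an energy here is an electronic energy at B3LYP-D3(BJ)/def2-SVP in the gas phase and a barrier is counted from the separated molecules.

I take the geometry's own level now. For the saddle point the calculation finds a 14.2 kcal/mol barrier in electronic energy above the separated molecules at B3LYP-D3(BJ)/def2-SVP in the gas phase. For the two sides of the equation I note a -68.1 kcal/mol reaction energy in electronic energy between the separate, relaxed molecules of the two sides at B3LYP-D3(BJ)/def2-SVP in the gas phase.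

So those are my reference numbers. Now I hold the structures fixed and change the level. Which way does the barrier shift, and by how much? I go one functional at a time, starting with M06-2X/def2-TZVP. The saddle point now comes out with a 23.7 kcal/mol barrier in electronic energy above the separated molecules at M06-2X/def2-TZVP//B3LYP-D3(BJ)/def2-SVP in the gas phase. From B3LYP-D3(BJ)/def2-SVP to M06-2X/def2-TZVP//B3LYP-D3(BJ)/def2-SVP the barrier, counted from the separated molecules, rises by 9.5 kcal/mol; both barriers are in electronic energy in the gas phase. For the two sides I write down a -63.6 kcal/mol reaction energy in electronic energy between the separate, relaxed molecules of the two sides at M06-2X/def2-TZVP//B3LYP-D3(BJ)/def2-SVP in the gas phase.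

One level remains, ωB97X-D/6-311+G(d,p). I ask it the same two questions. The saddle point gets a 20.3 kcal/mol barrier in electronic energy above the separated molecules at ωB97X-D/6-311+G(d,p)//B3LYP-D3(BJ)/def2-SVP in the gas phase. From B3LYP-D3(BJ)/def2-SVP to ωB97X-D/6-311+G(d,p)//B3LYP-D3(BJ)/def2-SVP the barrier, counted from the separated molecules, rises by 6.1 kcal/mol; both barriers are in electronic energy in the gas phase. The two sides of the equation get a -68.3 kcal/mol reaction energy in electronic energy between the separate, relaxed molecules of the two sides at ωB97X-D/6-311+G(d,p)//B3LYP-D3(BJ)/def2-SVP in the gas phase.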